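`COC[C@:1]1([Cl:2])[N:9]=[N:5]1`

At the whiteboard we start with the bonds that have to go: C1-N9 and C1-N5, the two ring bonds at C1 in `COC[C@:1]1([Cl:2])[N:9]=[N:5]1>>COC[C:1][Cl:2].[N:9]#[N:5]`. Both break, the ring opens, and N9 and N5 leave as dinitrogen, their bond drawn double in the ring and triple in the departing molecule. C1 stays behind holding Cl2 and the side chain.

Now the one change. In the methoxy member, `COC[C:1]1([Cl:2])[N:9]=[N:5]1`, the methylene carbon next to C1 carries a methoxy group. In the methoxycarbonyloxy member, `COC(=O)OC[C:1]1([Cl:2])[N:9]=[N:5]1`, that same carbon carries a methoxycarbonyloxy group. The varied group stands on no atom that gains or loses a bond: it hangs on the neighbour of C1. We put our questions on the board. How high is the barrier in each member? Where does each transition state stand on the path? How long is each ring bond there, and what charge sits on each ring atom?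

For the energies we take one convention throughout: unless something else is named, an energy here is an electronic energy at ωB97M-V/def2-TZVP on geometries from B3LYP-D3(BJ)/def2-SVP in the gas phase, and a barrier is counted from the reactant at its lowest located minimum. Starting at the barrier, going from the methoxycarbonyloxy member to the methoxy member raises the barrier in electronic energy above the reactant at its lowest located minimum at ωB97M-V/def2-TZVP//B3LYP-D3(BJ)/def2-SVP in the gas phase by 1.6 kcal/mol, from 32.0 kcal/mol to 33.6 kcal/mol.

From the energies we go to the saddle points. For the charges to come, by bond order is meant the Wiberg bond order in the IAO basis, by charge the IAO charge, at B3LYP-D3(BJ)/def2-SVP. On where the two saddle points stand, the transition state is central in both members. We ask about C1-N9, then about C1-N5. In the calculation, C1-N9 at the transition state of the methoxy member, 1.77 Å, is shorter than that bond at the transition state of the methoxycarbonyloxy member, 2.05 Å. For the other ring bond, C1-N5 at the transition state of the methoxy member, 2.07 Å, is longer than that bond at the transition state of the methoxycarbonyloxy member, 1.76 Å. Reading within each saddle point, C1-N9 at the transition state of the methoxy member, 1.77 Å, is shorter than C1-N5, 2.07 Å, and C1-N9 at the transition state of the methoxycarbonyloxy member, 2.05 Å, is longer than C1-N5, 1.76 Å.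

Where does the step end? It ends with the chlorinated fragment and dinitrogen apart, and here the reaction energy in electronic energy between the separate, relaxed molecules of the two sides at ωB97M-V/def2-TZVP//B3LYP-D3(BJ)/def2-SVP in the gas phase for the methoxycarbonyloxy member, 5.4 kcal/mol, is lower than that for the methoxy member, 7.2 kcal/mol.

Back at the saddle points, we read the charges on the three ring atoms. At C1, the charge on C1 at the transition state of the methoxycarbonyloxy member, -0.07 e, and that at the transition state of the methoxy member, -0.08 e, are about the same. At N5, the charge on N5 at the transition state of the methoxy member, -0.07 e, is more negative than that at the transition state of the methoxycarbonyloxy member, 0.02 e. At N9, the charge on N9 at the transition state of the methoxy member, 0.01 e, is more positive than that at the transition state of the methoxycarbonyloxy member, -0.04 e.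

Does the charge on N9 at the transition state go along with the barrier here?

In this pair the lower barrier in electronic energy above the reactant at its lowest located minimum at ωB97M-V/def2-TZVP//B3LYP-D3(BJ)/def2-SVP in the gas phase goes with the more negative charge on N9 at the transition state.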